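The forecaster could see the structures, the bonds that change, the level and the medium, and it could see no number of the calculation. The step as drawn runs `FC(F)(F)C(F)(F)[c:5]1[cH:9][cH:10][cH:3][c:8]([O:4][CH2:2][CH:11]=[CH2:1])[cH:13]1>>FC(F)(F)C(F)(F)[C:5]1=[CH:13][C:8](=[O:4])[C@@H:3]([CH2:1][CH:11]=[CH2:2])[CH:10]=[CH:9]1`.

As drawn, from left to right, this step is a Claisen-type [3,3]-sigmatropic rearrangement of an allyl vinyl or allyl aryl ether, sulfide or amine.

What can be read off the drawing? O4 sits on the ring carbon C8, and C3 is a ring neighbour of C8. The chain on O4 runs through C2 and C11 to the end carbon C1. C3-C1 forms and O4-C2 breaks. The product has a carbonyl group at C8, and C3 now carries a hydrogen and the new allyl chain. The pentafluoroethyl group stays on C5.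

What would somebody with only this drawing look for? The forecaster expected the ring's loss of its benzene bonding to push the barrier up, and it expected the pentafluoroethyl group to add slightly to it. The forecaster drew its figure from what it expected for ethers of this type. The forecaster reasoned that in aryl ethers bond breaking would run ahead of bond formation, so the forming C3-C1 should be the longer of the two at the saddle point. The forecaster expected the product to lie above the ether in energy, and it concluded that the transition state would be central.

How long is the forming bond at the saddle point? The optimised structures have a C3-C1 distance of 1.57 Å at the product end of the path and a C3-C1 distance of 2.20 Å at the transition state. The forecast of 2.20 Å for C3-C1 is exactly the calculated value and counts as a hit.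

And the breaking bond? Its two points on the path are an O4-C2 distance of 1.42 Å at the reactant end of the path and an O4-C2 distance of 2.16 Å at the transition state. The forecast of 2.05 Å for O4-C2 is 0.11 Å shorter than the calculated value and counts as a hit.

Next comes the look of the transition state. By bond order is meant the Wiberg bond order in the IAO basis, by charge the IAO charge, at B3LYP-D3(BJ)/def2-SVP. The saddle point carries a C3-C1 bond order of 0.37 at the transition state and an O4-C2 bond order of 0.27. C3-C1 has made 40% of its change in bond order, and O4-C2 has made 71% of its change in bond order. On average the two forming and breaking bonds stand at 56% of their change in bond order. The blind forecast that the transition state would be central holds: this is a central transition state. The calculation also reports a synchronicity of 0.72 at the transition state, and the path has a single stage.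

What of the other bonds in the chair? The product as drawn has C8-O4 and C2-C11 as double bonds, and C11-C1 drops to a single bond. The optimised saddle point has a C8-O4 bond order of 1.46 at the transition state and a C2-C11 bond order of 1.53. Beside these stand a C11-C1 bond order of 1.41 and a C3-C8 bond order of 1.17.

What remains is the energy. Barriers are counted from the minimum at the reactant end of the path; unless something else is named they are given in electronic energy, in the gas phase, at ωB97M-V/def2-TZVP//B3LYP-D3(BJ)/def2-SVP. For the step as a whole there is a reaction energy in electronic energy between the minima at the two ends of the path at ωB97M-V/def2-TZVP//B3LYP-D3(BJ)/def2-SVP in the gas phase that comes to 13.4 kcal/mol.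

How high is the saddle point? The calculation gives a barrier of 41.0 kcal/mol in electronic energy above the minimum at the reactant end of the path at ωB97M-V/def2-TZVP//B3LYP-D3(BJ)/def2-SVP in the gas phase. The blind forecast of 34.0 kcal/mol for the barrier in electronic energy above the minimum at the reactant end of the path at ωB97M-V/def2-TZVP//B3LYP-D3(BJ)/def2-SVP in the gas phase lies 7.0 kcal/mol under the calculated value.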